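Look first at what sits on the reacting atoms. The diene `C[C:8]([CH:9]=[CH2:4])=[CH2:3]` carries a methyl group on C8, an inner carbon, and its two ends, C3 and C4, are plain methylene carbons. The partner `COC(=O)[C:6](Br)=[CH2:5]` has a bromine and a methyl ester group on C6, and C5 is an unsubstituted methylene end. Which bonds must change? C4-C6 forms and C3-C5 forms, C9-C8 rises to a double bond, C3-C8, C4-C9 and C5-C6 drop to single bonds, and the result is the cyclohexene `COC(=O)[C@@]1(Br)CC=C(C)CC1`. At the transition state the reacting atoms make a ring of six atoms, in the exo arrangement, with the ester carbonyl group s-cis to the C5-C6 double bond.

What would you say with no computer at hand? The forecaster reasoned that the ester group and the bromine on one carbon should both pull electron density out of the double bond. It expected the barrier to be somewhat lower than for an alkene bearing the ester group alone. The methyl group, the forecaster thought, should make the diene slightly richer in electrons. For the overall energy, the forecaster argued that trading two pi bonds for two sigma bonds should release much energy. It expected the fully substituted carbon and the lost conjugation of the ester group to take a small part of that back.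

Now you need an energy, and with it a convention: barriers are counted from the separated molecules; unless something else is named they are given in electronic energy, in the gas phase, at ωB97M-V/def2-TZVP//B3LYP-D3(BJ)/def2-SVP. For this saddle point the calculation gives a 17.4 kcal/mol barrier in electronic energy above the separated molecules at ωB97M-V/def2-TZVP//B3LYP-D3(BJ)/def2-SVP in the gas phase. The blind forecast of 17.5 kcal/mol for the barrier in electronic energy above the separated molecules at ωB97M-V/def2-TZVP//B3LYP-D3(BJ)/def2-SVP in the gas phase came out 0.1 kcal/mol too high, which counts as a hit. On the overall energy change, the blind forecast of -37.0 kcal/mol for the reaction energy in electronic energy between the separate, relaxed molecules of the two sides at ωB97M-V/def2-TZVP//B3LYP-D3(BJ)/def2-SVP in the gas phase came out 14.0 kcal/mol too high.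

That is one number for the barrier. What do the other kinds of energy say? With zero-point energy you get an 18.7 kcal/mol barrier in electronic energy with zero-point energy above the separated molecules at ωB97M-V/def2-TZVP//B3LYP-D3(BJ)/def2-SVP in the gas phase. The enthalpy version is an 18.3 kcal/mol barrier in enthalpy above the separated molecules at ωB97M-V/def2-TZVP//B3LYP-D3(BJ)/def2-SVP in the gas phase. Next comes a 31.4 kcal/mol barrier in free energy (harmonic, 1 atm) above the separated molecules at ωB97M-V/def2-TZVP//B3LYP-D3(BJ)/def2-SVP in the gas phase. What is the treatment of low modes after Grimme? Each vibration's entropy is placed between that of a harmonic oscillator and that of a free rotor, closer to the rotor the softer the vibration, while zero-point energy and enthalpy stay harmonic. Treated that way, the same saddle point has a 32.2 kcal/mol barrier in free energy (low modes after Grimme, 1 atm) above the separated molecules at ωB97M-V/def2-TZVP//B3LYP-D3(BJ)/def2-SVP in the gas phase. Change the standard state of the harmonic value and you have a 29.6 kcal/mol barrier in free energy (harmonic, 1 M) above the separated molecules at ωB97M-V/def2-TZVP//B3LYP-D3(BJ)/def2-SVP in the gas phase.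

Last, the level of theory: with the saddle point and the minima on both sides kept as optimised at B3LYP-D3(BJ)/def2-SVP, the barrier in electronic energy above the separated molecules in the gas phase comes to 10.2 kcal/mol at B3LYP-D3(BJ)/def2-SVP, 13.4 kcal/mol at M06-2X/6-31G(d), 11.1 kcal/mol at PBE0-D3(BJ)/def2-TZVP, 14.5 kcal/mol at ωB97X-D/def2-SVP and 17.4 kcal/mol at ωB97M-V/def2-TZVP.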